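Let us begin with what the forecaster could see, and what it could not. It had the structures, the bonds that change, the level, the medium and the question being asked; it had no number of the calculation. You are sitting in the same seat, so look at the reaction as drawn: `CC(=O)[N:2]1[CH:6]=[CH:9][CH2:5]1>>CC(=O)/[N:2]=[CH:6]/[CH:9]=[CH2:5]`. As drawn, from left to right, this step is a ring opening of N-acyl-2-azetines to N-acyl-1-azadienes.

What can you read off the drawing? The left side holds a four-membered ring of N2, C6, C9 and C5. An acetyl group sits on N2, C6 and C9 share the double bond, and C5 is a methylene carbon. On the right the ring is gone. N2-C5 breaks, N2-C6 rises to a double bond, C6-C9 drops to a single bond and C9-C5 rises to a double bond. So an open chain runs from the acetyl group through N2, C6 and C9 to a methylene end.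

What would someone make of that with no computer at hand? The forecaster reasoned that N2-C5 should be weaker than a carbon-carbon bond in the same kind of ring. It expected the acetyl group on N2 to support the imine character developing at that nitrogen. The opening should therefore be easier than that of the plain all-carbon ring. The forecaster also argued that orbital symmetry should force N2 and C5 to twist in the same sense, and that this twisting would still cost energy. The forecaster guessed a figure for the barrier on those grounds. The forecaster pictured N2-C5 stretched at the transition state and guessed a distance for it. The forecaster judged that the saddle point would sit central on the path.

Now to the calculation. What follows is free energy (low modes after Grimme, 1 M) at ωB97M-V/def2-TZVP on geometries from B3LYP-D3(BJ)/def2-SVP in the gas phase wherever nothing else is named, with each barrier counted from the minimum at the reactant end of the path.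

How high is the barrier? The calculation gives a barrier of 35.4 kcal/mol in free energy (low modes after Grimme, 1 M) above the minimum at the reactant end of the path at ωB97M-V/def2-TZVP//B3LYP-D3(BJ)/def2-SVP in the gas phase. The blind forecast of 27.0 kcal/mol for the barrier in free energy (low modes after Grimme, 1 M) above the minimum at the reactant end of the path at ωB97M-V/def2-TZVP//B3LYP-D3(BJ)/def2-SVP in the gas phase came out 8.4 kcal/mol too low.

And what of the product side? The step carries a reaction energy in free energy (low modes after Grimme, 1 M) between the minima at the two ends of the path at ωB97M-V/def2-TZVP//B3LYP-D3(BJ)/def2-SVP in the gas phase that comes to -11.3 kcal/mol.

Next, look at the bond that breaks. The optimised structures have N2-C5 at 1.48 Å at the reactant end of the path and N2-C5 at 2.05 Å at the transition state. The forecast of 2.05 Å for N2-C5 came out exactly right, which counts as a hit.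

The structure at the top of the path carries a single imaginary frequency of 654i cm-1.

One note on the terms before we go on: the charges are IAO charges and the bond orders are of Wiberg's kind, in the IAO basis, at B3LYP-D3(BJ)/def2-SVP. What happens to the charge at the two ends of the breaking bond? For the nitrogen end you see -0.16 e on N2 at the reactant end of the path and -0.25 e on N2 at the transition state. For the carbon end you see -0.12 e on C5 at the reactant end of the path and -0.11 e on C5 at the transition state.

Take the breaking bond again, this time by its order: the saddle point shows an N2-C5 bond order of 0.56. Its neighbours in the ring stand at an N2-C6 bond order of 1.39, a C9-C5 bond order of 1.34 and a C6-C9 bond order of 1.51.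

How far has the breaking bond come? N2-C5 stands at 47% of its change in bond order. Along the path the bonds change in one stage.

That leaves the position of the saddle point on the path. The blind forecast that the transition state would be central holds: the saddle point is central.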